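`Cc1cccc(NC(=O)c2c(=O)c[c:2]([CH3:7])[n:1](-[c:6]3[cH:4]ccc(C)[c:5]3[CH3:3])[c:10]2[CH3:9])c1C`

The part that moves is the single bond N1-C6, which joins the nitrogen of a six-membered pyridone ring to a carbon of a benzene ring. The pyridone ring also carries a carbonyl group and, next door to it, a carboxamide whose nitrogen leads to a further benzene ring bearing two methyl groups. Here is the molecule: `Cc1cccc(NC(=O)c2c(=O)c[c:2]([CH3:7])[n:1](-[c:6]3[cH:4]ccc(C)[c:5]3[CH3:3])[c:10]2[CH3:9])c1C`. The motion is a turn about the bond linking two aromatic rings, by way of the flat form. Follow the labels as you read: N1 sits in the pyridone ring, C6 sits in the benzene ring, and each has a pair of ring neighbours. Coordinates and energies were taken from the neural network potential OrbMol v2. Which atoms flank the axis? Of the four atoms beside the axis, C2 bears a methyl group, C10 bears a methyl group, C4 bears a hydrogen and C5 bears a methyl group. What meets what on the way through? Going through the plane brings C10 past C4 and C2 past C5. A second flat form, C10 beside C5, was left out.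

Seeing only the drawing, the forecaster reasoned that the methyl groups around the axis would hold the rings almost perpendicular at the start, with the lopsided aryl ring tipping them a little off square. The nitrogen lone pair was judged committed to the pyridone ring, leaving nothing conjugative to compete. In the flat form the C2 methyl met the C5 methyl head-on, the severe contact, while the C10 methyl pressed against the hydrogen on C4, a moderate one, and the forecaster added the two costs. The short nitrogen-aryl bond pushed that sum upward, as did the neighbouring ring methyl that stopped the C5 methyl splaying away and the carboxamide that pinned the C10 methyl. Bending at the axis, ring puckering and methyl rotation were taken to absorb some of the cost, helped by a fairly soft pyridone ring. The amide was left as a spectator, held by its internal hydrogen bond to the ring carbonyl. The forecaster then committed to a single figure for the barrier.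

Now turn to the calculation. The potential imitates ωB97M-V with def2-TZVPD. How far do the rings turn? The angle between the two ring planes is about 85° before the turn, 23° at the transition state and about 85° after the turn. For the twist at the start the guess, 85°, equals what was computed. What happens at the axis itself? N1-C6 is 1.46 Å at the saddle point, against 1.44 Å before the turn and 1.44 Å after the turn. The angle C2-N1-C6 moves from 118° through 123° in the transition structure to 118°. The torsion C10-N1-C6-C5 is 174° at the saddle. And the two edges? Where C10 passes C4, the nearest approach is H9···H4 at 2.33 Å. On the edge where C2 faces C5, the closest contact at the transition state is H7···H3 at 2.06 Å. What does the whole passage cost? The zero is the first minimum, in gas-phase electronic energy. The path runs through a saddle point 38.0 kcal/mol above the start. The path was traced from one initial conformer. And the far end of the path? End minus start comes to 0.0 kcal/mol, and the two count as level. Now for the verdict on the forecast figure. The guess for the barrier, 27.0 kcal/mol, ended up 11.0 kcal/mol too low.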